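The 4-fluorophenyl member: `O=[S@:9]1[O:3][CH2:2][CH:4]=[CH:8][C@@H:1]1c1ccc(F)cc1>>O=[S:9]=[O:3].Fc1ccc(/[CH:1]=[CH:8]/[CH:4]=[CH2:2])cc1`

The methoxymethyl member: `COC[C@@H:1]1[CH:8]=[CH:4][CH2:2][O:3][S@:9]1=O>>COC/[CH:1]=[CH:8]/[CH:4]=[CH2:2].O=[S:9]=[O:3]`

The two reactions shown share their class: either one, taken from left to right as drawn, is a retro-hetero-Diels-Alder loss of sulfur dioxide from a sultine to a diene.

Single change between the two: the group on C1, a 4-fluorophenyl ring in the 4-fluorophenyl member, a methoxymethyl chain in the methoxymethyl member. Left-hand side of each: one molecule, a six-membered ring running C1, C8, C4, C2, O3, S9, with a double bond between C8 and C4 and a second oxygen doubly bonded to S9 outside the ring. Right-hand side of each: two molecules. One is sulfur dioxide, made up of S9, its outer oxygen and O3. The other is an open-chain diene running C1, C8, C4, C2. Gone on the right: C1-S9 and C2-O3, both broken, and the ring with them. New on the right: C1-C8 rises to a double bond, C4-C2 rises to a double bond, O3-S9 rises to a double bond, and C8-C4 drops to a single bond. The changed group sits directly on C1 on both sides, an atom whose bonds change: on the left C1 also carries S9, on the right it is one end of the diene, C2 the other. In the 4-fluorophenyl member the attached atom is a ring carbon; in the methoxymethyl member it is a methylene carbon, with the ether oxygen beyond it.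

What is compared throughout is the electronic reaction energy in the gas phase; lower means further towards the negative; at 1.0 kcal/mol or less apart, two reaction energies are too close to call; the same structures, those optimised at B3LYP-D3(BJ)/def2-SVP, are used at both levels; both reaction energies are defined alike: the difference between the separate, relaxed molecules of the two sides, with the left-hand side subtracted.

Taken at B3LYP-D3(BJ)/def2-SVP, the reaction energy is 11.6 kcal/mol in the 4-fluorophenyl member's case and 15.2 kcal/mol in the methoxymethyl member's; the difference comes to 3.6 kcal/mol, and the lower value belongs to the 4-fluorophenyl member.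

At ωB97M-V/def2-TZVP the 4-fluorophenyl member shows a reaction energy of 6.3 kcal/mol, the methoxymethyl member one of 8.7 kcal/mol; the two differ by 2.4 kcal/mol, with the 4-fluorophenyl member the lower.

The difference, the methoxymethyl member's reaction energy less the 4-fluorophenyl member's, is what a formal exchange would cost or give: the methoxymethyl member's reaction forwards together with the 4-fluorophenyl member's backwards.

The shifts from B3LYP-D3(BJ)/def2-SVP to ωB97M-V/def2-TZVP are -5.3 kcal/mol (the 4-fluorophenyl member) and -6.5 kcal/mol (the methoxymethyl member): the difference goes from +3.6 kcal/mol to +2.4 kcal/mol, a change of 1.2 kcal/mol.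

For this class the count runs over 240 pairs, which draw on 221 reactions: one reaction energy shifts by 5.6 kcal/mol and a pair's difference by 0.4 kcal/mol (median sizes); in eight pairs out of ten the difference changes by 1.4 kcal/mol at most; a lower member can be named at B3LYP-D3(BJ)/def2-SVP in 132 pairs: at ωB97M-V/def2-TZVP the same member is lower in 105, the other in none, and the call is too close in 27; this pair is part of that count.

For a pair of the class that was not counted, no correction is applied: the difference at B3LYP-D3(BJ)/def2-SVP is taken over at ωB97M-V/def2-TZVP, and eight times out of ten that misses by 1.4 kcal/mol or less; the lower member stays the lower in 105 of 132 pairs that can be ranked; one reaction energy alone shifts by 5.6 kcal/mol in the median, at least double the 0.4 kcal/mol of a difference; what is measured is the change of level, not the error of either level.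

This pair: a change of 1.2 kcal/mol in the difference, within the 1.4 kcal/mol that covers eight pairs in ten; and the 4-fluorophenyl member keeps the lower reaction energy from B3LYP-D3(BJ)/def2-SVP to ωB97M-V/def2-TZVP.

How often such an estimate holds was counted on some computed cases of the class; for further cases it may hold less often.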